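How high is the barrier of this step, when one saddle point seems to carry so many different numbers?

Start with what is drawn: `[CH2:5]=[CH:3][CH:7]=[CH2:4].COC(=O)[C:8]#[C:6]c1ccccc1>>COC(=O)[C:8]1=[C:6](c2ccccc2)[CH2:4][CH:7]=[CH:3][CH2:5]1`. The four-carbon chain C5, C3, C7, C4 carries only hydrogens, with methylene ends at C5 and C4. On the alkyne, C8 bears the ester group and C6 bears the phenyl ring. Each of the two groups therefore sits directly on a reacting carbon. Two bonds must form, C5-C8 and C4-C6. In the drawn product C3-C7 rises to a double bond, while C5-C3 and C7-C4 each drop to a single bond. C8-C6 drops from a triple bond to a double bond. The product has a six-membered ring.

As drawn, from left to right, this step is a Diels-Alder reaction with an alkyne as the dienophile.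

Turning an acyl group about its bond to the alkyne carbon can give more than one saddle point, and only one of them is given here, so its barrier is not shown to be the lowest; in a check of twelve reactions of ester and ketone alkynes (b3lyp-d3bj with def2-svp, three starts each, one group turned) two or three were found, the next about as high as the lowest on ten.

What would one expect from these structures alone? The forecaster reasoned that the ester group should lower the alkyne's empty orbital. It expected the phenyl ring to offset part of that activation. The forecaster thought the unsubstituted chain would be only a mild donor. It judged that the chain should pay a small price to adopt a cis-like planar shape. The forecaster concluded that the barrier should stand above that of a strongly activated pair.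

For the overall energy change, the forecaster expected the step to release energy because two pi bonds would give way to two sigma bonds. It expected the new ring double bond to gain conjugation with the ester group and the phenyl ring. It reasoned that the lost conjugation of the alkyne with the phenyl ring should cost a little.

Now we can turn to the calculation. Here the level is ωB97M-V/def2-TZVP//B3LYP-D3(BJ)/def2-SVP in the gas phase, energies are told in electronic energy and a barrier is measured from the separated molecules, save where something else is named. The saddle point shows a 20.7 kcal/mol barrier in electronic energy above the separated molecules at ωB97M-V/def2-TZVP//B3LYP-D3(BJ)/def2-SVP in the gas phase.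

The blind forecast of 22.0 kcal/mol for the barrier in electronic energy above the separated molecules at ωB97M-V/def2-TZVP//B3LYP-D3(BJ)/def2-SVP in the gas phase came out 1.3 kcal/mol too high, which counts as a hit.

That value is the bare electronic energy, so let us go through the other kinds in turn. Counting the zero-point vibrations brings us to a 21.7 kcal/mol barrier in electronic energy with zero-point energy above the separated molecules at ωB97M-V/def2-TZVP//B3LYP-D3(BJ)/def2-SVP in the gas phase. Enthalpy comes next, with a 21.2 kcal/mol barrier in enthalpy above the separated molecules at ωB97M-V/def2-TZVP//B3LYP-D3(BJ)/def2-SVP in the gas phase. The free energy of activation is the free-energy difference between the saddle point and its starting state, the quantity that enters the rate of a step. The harmonic treatment gives a 33.8 kcal/mol barrier in free energy (harmonic, 1 atm) above the separated molecules at ωB97M-V/def2-TZVP//B3LYP-D3(BJ)/def2-SVP in the gas phase. For the low modes, the treatment after Grimme gives a 34.7 kcal/mol barrier in free energy (low modes after Grimme, 1 atm) above the separated molecules at ωB97M-V/def2-TZVP//B3LYP-D3(BJ)/def2-SVP in the gas phase. The standard state is the last thing to vary. At the molar state the harmonic count stands at a 31.9 kcal/mol barrier in free energy (harmonic, 1 M) above the separated molecules at ωB97M-V/def2-TZVP//B3LYP-D3(BJ)/def2-SVP in the gas phase. With the low modes after Grimme, that state brings a 32.8 kcal/mol barrier in free energy (low modes after Grimme, 1 M) above the separated molecules at ωB97M-V/def2-TZVP//B3LYP-D3(BJ)/def2-SVP in the gas phase.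

So far every barrier has started from the separated molecules. The two partners can also rest in a complex, the minimum at the reactant end of the path. From that complex the calculation has a 22.1 kcal/mol barrier in electronic energy above the complex of the two partners at ωB97M-V/def2-TZVP//B3LYP-D3(BJ)/def2-SVP in the gas phase. The free-energy count from the same minimum stands at a 25.9 kcal/mol barrier in free energy (harmonic, 1 atm) above the complex of the two partners at ωB97M-V/def2-TZVP//B3LYP-D3(BJ)/def2-SVP in the gas phase. How far apart do the two zeros lie?

Counted from the complex of the two partners the barrier in electronic energy at B3LYP-D3(BJ)/def2-SVP in the gas phase is 2.5 kcal/mol higher than counted from the separated molecules. Keep basis-set superposition in mind: with a double-zeta basis, partners that sit close use each other's basis functions, so the complex and the saddle point both come out a few kcal/mol too low relative to the separated molecules.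

Where does the step lead?

The step shows a -60.5 kcal/mol reaction energy in electronic energy between the minima at the two ends of the path at B3LYP-D3(BJ)/def2-SVP in the gas phase. It has a -61.0 kcal/mol reaction energy in electronic energy between the minima at the two ends of the path at ωB97M-V/def2-TZVP//B3LYP-D3(BJ)/def2-SVP in the gas phase. It also has a -63.5 kcal/mol reaction energy in electronic energy between the separate, relaxed molecules of the two sides at ωB97M-V/def2-TZVP//B3LYP-D3(BJ)/def2-SVP in the gas phase.

The blind forecast of -52.0 kcal/mol for the reaction energy in electronic energy between the separate, relaxed molecules of the two sides at ωB97M-V/def2-TZVP//B3LYP-D3(BJ)/def2-SVP in the gas phase came out 11.5 kcal/mol too high.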